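`c1ccc(/[CH:7]=[CH:5]\[CH2:3][N:1]=[N+:9]=[N-:4])cc1`

A phenyl ring sits on C7 and an azide group on C3, at the two ends of the three-carbon chain in `c1ccc(/[CH:7]=[CH:5]\[CH2:3][N:1]=[N+:9]=[N-:4])cc1`, and the step leads to `c1ccc([C@H:7]([N:4]=[N+:9]=[N-:1])[CH:5]=[CH2:3])cc1`. As drawn, from left to right, this step is a [3,3]-sigmatropic shift of an allylic azide (Winstein rearrangement). In the reactant, C3 is a methylene carbon bound to N1 of the azide. C5 and C7 each carry one hydrogen and share the double bond, drawn cis, with the phenyl ring and C3 on the same side. The azide chain runs from N1 through N9, which carries the positive charge, to N4, the open end, which carries the negative charge. N4-C7 forms in the same step in which N1-C3 breaks. C5-C7 drops to a single bond, and C3-C5 rises to a double bond. In the product, C7 is a stereocentre bearing the phenyl ring, a hydrogen, C5 and N4. N1 is now the open end of the azide, with the negative charge, and C3 is the methylene end of a terminal double bond. B3LYP-D3(BJ)/def2-SVP, gas phase, for energies, geometries and harmonic frequencies alike; in this class one molecule passes through the saddle point, and both barriers count from the reactant at its lowest located minimum. To the electronic barrier is added the change in zero-point energy, the energy that a molecule's vibrations keep even at absolute zero. This step's barrier goes from 25.7 kcal/mol in electronic energy to 24.3 kcal/mol with zero-point energy: by -1.4 kcal/mol. The class is counted over 71 steps: their median correction is -1.4 kcal/mol, and four in five of them fall between -1.6 kcal/mol and -1.1 kcal/mol; the step told here lies inside that range. A margin of 0.3 kcal/mol around the electronic barrier less 1.4 kcal/mol took in at least four in five of these steps: keep it for a further step. Here: 25.7 kcal/mol less 1.4 kcal/mol leaves 24.3 kcal/mol, against 24.3 kcal/mol computed: 0.0 kcal/mol apart, inside the margin.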